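`CC[C:4](C)=[N+:7]=[N-:6].CO[C:2]#[CH:9]`

The bonds of this step change within a ring of five atoms at the saddle point: C4, N7, N6, C2 and C9. Three of them come from the diazo compound `CC[C:4](C)=[N+:7]=[N-:6]`, in which C4 carries an ethyl and a methyl group and is joined through N7 to the terminal N6. The other two come from the alkyne `[CH:9]#[C:2]OC`, in which C2 bears the methoxy group and C9 a hydrogen. With labels, the step reads `CC[C:4](C)=[N+:7]=[N-:6].CO[C:2]#[CH:9]>>CC[C@:4]1(C)[N:7]=[N:6][C:2](OC)=[CH:9]1`.

Two bonds form. C4-C9 is a new bond between the substituted carbon of the diazo compound and the unsubstituted end of the alkyne. N6-C2 is a new bond between the terminal nitrogen and the carbon that holds the methoxy group. As drawn, C4-N7 drops to a single bond, and the triple bond between C9 and C2 becomes the double bond of the product `CC[C@@:4]1(C)[CH:9]=[C:2](OC)[N:6]=[N:7]1`. In that product C4 has four different neighbours and is a stereocentre.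

The saddle point and the minima on both sides were optimised at B3LYP-D3(BJ)/def2-SVP; every other level enters as a single point on those geometries. What a review can take from this case is bounded by that design. The open questions are these. How high is the barrier at the level of the geometries? What does each of the three other levels do to it? How does the reaction energy read at each of them?

On conventions, what follows is electronic energy at B3LYP-D3(BJ)/def2-SVP in the gas phase wherever nothing else is named, with each barrier counted from the separated molecules.

The shifts come before the barriers, with the two basis sets of one functional taken in turn and the remaining level afterwards. Set against B3LYP-D3(BJ)/def2-SVP, M06-2X/6-31G(d)//B3LYP-D3(BJ)/def2-SVP raises the barrier, counted from the separated molecules, by 2.1 kcal/mol, both in electronic energy in the gas phase. Set against B3LYP-D3(BJ)/def2-SVP, M06-2X/def2-TZVP//B3LYP-D3(BJ)/def2-SVP raises the barrier, counted from the separated molecules, by 5.1 kcal/mol, both in electronic energy in the gas phase. Set against B3LYP-D3(BJ)/def2-SVP, ωB97X-D/6-311+G(d,p)//B3LYP-D3(BJ)/def2-SVP raises the barrier, counted from the separated molecules, by 3.9 kcal/mol, both in electronic energy in the gas phase.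

In the same order of levels, the barriers themselves can now be set down: on the geometries optimised at B3LYP-D3(BJ)/def2-SVP, the saddle point's and those of the minima on both sides, the barrier in electronic energy above the separated molecules in the gas phase comes to 9.4 kcal/mol at B3LYP-D3(BJ)/def2-SVP, 11.5 kcal/mol at M06-2X/6-31G(d), 14.5 kcal/mol at M06-2X/def2-TZVP and 13.3 kcal/mol at ωB97X-D/6-311+G(d,p).

The reaction energies belong to a separate question, that of the two ends of the step. For the level of the geometries the calculation finds a -66.0 kcal/mol reaction energy in electronic energy between the separate, relaxed molecules of the two sides at B3LYP-D3(BJ)/def2-SVP in the gas phase. The next entry is a -72.1 kcal/mol reaction energy in electronic energy between the separate, relaxed molecules of the two sides at M06-2X/6-31G(d)//B3LYP-D3(BJ)/def2-SVP in the gas phase. Then comes a -63.8 kcal/mol reaction energy in electronic energy between the separate, relaxed molecules of the two sides at M06-2X/def2-TZVP//B3LYP-D3(BJ)/def2-SVP in the gas phase. The series closes with a -69.0 kcal/mol reaction energy in electronic energy between the separate, relaxed molecules of the two sides at ωB97X-D/6-311+G(d,p)//B3LYP-D3(BJ)/def2-SVP in the gas phase.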